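For the step `C[Si](C)(C)O[C:2](=[CH2:3])[N-:9][N+:1]#[C:8]C>>C[Si](C)(C)O[C:2]1=[N:9][N:1]=[C:8](C)[CH2:3]1`, which bonds change between which atoms, how far and which way is its barrier corrected between two kinds of energy, and what margin does a further reaction of its class need?

The step drawn here, read from left to right, is a 1,5-electrocyclisation of an N-vinyl nitrile imine.

One bond has to be made, C8-C3, and none has to be broken outright. The remaining changes concern atoms that stay bonded to each other. N9-C2 rises to a double bond, C2-C3 drops to a single bond, and C8-N1, a triple bond in the reactant, is a double bond in the product. N9-N1 is drawn as a single bond on both sides.

The reactant is an open chain that runs C3, C2, N9, N1, C8. C3 is a methylene end, carrying two hydrogens and joined by a double bond to C2. C2 carries a trimethylsilyloxy group, attached through its oxygen, and its third bond goes to N9. N9 bears a formal negative charge and N1 a formal positive charge, so the molecule is neutral overall. Neither nitrogen carries a substituent. N1 is joined by a triple bond to C8, and C8 carries a methyl group. The new bond links the two ends of this chain, C3 and C8.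

The product is a five-membered ring of C2, N9, N1, C8 and C3 with its formal charges gone. C3 is now a ring methylene between C2 and C8, C2 still carries the trimethylsilyloxy group, and C8 still carries the methyl group.

In this class one molecule passes through the saddle point; level, geometries and harmonic frequencies: B3LYP-D3(BJ)/def2-SVP, gas phase; both barriers count from the reactant at its lowest located minimum.

Zero-point energy is what a molecule's vibrations keep at absolute zero; a barrier takes in its change from starting point to saddle point.

15.0 kcal/mol in electronic energy, 14.6 kcal/mol with zero-point energy: a correction of -0.4 kcal/mol.

Four in five of 99 counted reactions of the class show a correction from -0.8 kcal/mol to -0.5 kcal/mol, median -0.7 kcal/mol.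

For a further reaction of the class: its electronic barrier less 0.7 kcal/mol, margin 0.2 kcal/mol: enough in at least four of five counted reactions.

15.0 kcal/mol less 0.7 kcal/mol leaves 14.3 kcal/mol; computed: 14.6 kcal/mol; the gap, 0.3 kcal/mol, lies outside the margin.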